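`CO[Si](OC)(OC)[C@H:2]([CH:9]=[CH2:7])[O:1][C:4]#[N:3]`

Notes to self, on the cyanate shift. Start with what hangs on what. C2 carries four things: a hydrogen, a silicon atom with three methoxy groups, the vinyl unit made of C9 and C7, and O1. O1 links C2 to C4, and C4 is the cyano carbon, triple-bonded to N3. So the cyanate group sits on a carbon that is allylic and also attached to silicon. The reaction as drawn: `CO[Si](OC)(OC)[C@H:2]([CH:9]=[CH2:7])[O:1][C:4]#[N:3]>>CO[Si](OC)(OC)/[CH:2]=[CH:9]/[CH2:7][N:3]=[C:4]=[O:1]`.

Now read the two sides against each other. In the product, silicon is still on C2, but C2 is now a vinylic carbon, double-bonded to C9. C7, the methylene end, was the terminal carbon of the vinyl unit and now carries N3. O1 has become the terminal atom of an isocyanate group, with N3, C4 and O1 in a row joined by two double bonds. Silicon and the C7 methylene are drawn trans across the double bond. C2 is a stereocentre in the reactant, and the product has none.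

So one new bond to carbon appears at nitrogen, and one bond to carbon is lost at oxygen. The carbon-carbon double bond has changed place along the allyl unit, and the cyano triple bond has become a double bond, with a second double bond on the other side of C4.

Trace the chain: O1, C4, N3, then across to C7, C9, C2, and back to O1. At the saddle point the reacting atoms form a ring of six atoms, and these are the six. How high is that saddle point?

No structure was relaxed in a solvent: each number there rests on single points at the gas-phase geometries and is set against the gas phase; energies are electronic, at B3LYP-D3(BJ)/def2-SVP, the barrier counted from the minimum at the reactant end of the path; 0.5 kcal/mol or less counts as about the same. For this rearrangement the calculation finds a barrier of 10.5 kcal/mol in the gas phase. In the conductor-like model acetonitrile lowers the barrier by 0.6 kcal/mol and toluene lowers it by 0.3 kcal/mol: the second counts as about the same as in the gas phase. In SMD acetonitrile lowers the barrier by 1.3 kcal/mol and toluene lowers it by 0.8 kcal/mol. Between the conductor-like model and SMD the barrier differs most for acetonitrile: by 0.7 kcal/mol, SMD's being the lower. The charges are IAO charges. The labelled atoms are, as drawn, O1, C2, C4, N3, C7 and C9: N3-C7 forms, O1-C2 breaks, C4-O1 and C2-C9 each rise to a double bond, N3-C4 drops to a double bond and C9-C7 drops to a single bond. Signs aside, the labelled atoms bear 0.16 e more charge at the transition state than at the reactant end of the path. Take 100 steps computed alike whose labelled atoms bear over 0.10 e more charge, signs aside, at the transition state: acetonitrile in the conductor-like model lowers the barrier in 64 of them, leaves it about the same in 20 and raises it in 16; this step is among the 64 with the lower barrier; in SMD acetonitrile lowers this step's barrier.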